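`n1c(csc1C1=C(NC(N[C@@H]1c1[c:8](nc(cc1)Cl)[Cl:3])=O)C)-c1ccc(cc1)C#N.[n-:6]1cccc1`

C8 is the carbon to watch in the drawn step: `n1c(csc1C1=C(NC(N[C@@H]1c1[c:8](nc(cc1)Cl)[Cl:3])=O)C)-c1ccc(cc1)C#N.[n-:6]1cccc1>>c1cc(ccc1C#N)-c1nc(sc1)C1=C(NC(=O)N[C@@H]1c1[c:8](-[n:6]2cccc2)nc(cc1)Cl)C.[Cl-:3]`. It is a carbon of a pyridine ring, and it bears Cl3. On one side of C8 stands the ring nitrogen; on the other stands a ring carbon that carries the stereocentre of the ring holding the urea unit. A second chlorine sits on the other neighbour of that ring nitrogen. The ring with the urea unit also bears a methyl group and a thiazole ring, and the thiazole carries a cyanophenyl group. The other reactant, the pyrrolide, has its formal negative charge on N6, which sits between two ring carbons and bears no hydrogen.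

The drawing shows an attack of an anion on an aromatic carbon that carries a halogen.

Two bonds change between the drawn sides. C8-N6 forms, and C8-Cl3 breaks, with Cl3 leaving as chloride. In the product, N6 is bonded directly to C8. The second chlorine, the thiazole and the ring with the urea unit appear unchanged in the drawn product.

Several things are open. What do the two changing bonds look like at the transition state? Which partner gives up electrons? How high does the barrier lie, and where does the step come out?

Begin with the lengths. The computation gives a C8-Cl3 length of 1.74 Å at the start of the path and a C8-N6 distance of 1.42 Å in the path's last minimum, the two reference values for these bonds. The saddle point shows 2.01 Å for C8-N6 and 1.79 Å for C8-Cl3 at the transition state.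

Lengths alone leave the bonding itself open. In what comes next, GFN2-xTB gave both the charges and the Wiberg bond orders. How far has each bond changed at the transition state? The bonding there shows C8-N6 with a bond order of 0.39 at the saddle point, beside C8-Cl3 with a bond order of 0.90.

Which partner gives electrons? In the calculation, the pyrrolide has given up charge at the transition state, and the substrate has taken up charge at the saddle point.

Now the energies. For these, the zero is the complex of the two partners, with gas-phase electronic energy, except where stated. Behind energies and geometries stands a neural network potential, OrbMol v2.

How high is the climb? This step has an 8.3 kcal/mol barrier. The path started from a single starting conformer.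

And the energy balance of the step? It comes to a reaction energy of -41.3 kcal/mol, from start to end of the path, the products lying together as one complex. The potential approximates ωB97M-V with def2-TZVPD. A shift fitted to DFT on similar steps lowered the energy of the saddle point by three tenths of a kcal/mol.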